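The bonds to be made and given up can be read between the labelled atoms of this scheme: `CC(C)/[CH:9]=[S+:3]/[O-:8].C[C:7](C)=[CH:1]OC(F)(F)F>>CC(C)[C@H:9]1[S:3][O:8][C:7](C)(C)[C@@H:1]1OC(F)(F)F`. The step drawn here, read from left to right, is a 1,3-dipolar cycloaddition of a sulfine (a thiocarbonyl oxide) to an alkene. Two bonds form, C9-C1 and O8-C7. The C9-S3 double bond drops to a single bond, and the C1-C7 double bond drops to a single bond as well. S3 and O8 are joined by a single bond on both sides of the arrow.

Take the sulfine partner. C9 carries one hydrogen and an isopropyl group. S3 stands in the middle of the three-atom chain C9, S3, O8 and has a formal positive charge, while O8, at the end of that chain, has a formal negative charge. The two ends of the chain, C9 and O8, are the atoms that take on new partners.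

Now the alkene. C7 carries two methyl groups and no hydrogen. C1 carries one hydrogen and a trifluoromethoxy group, attached through its oxygen, with three fluorines on the carbon beyond. The pairing as drawn joins C9, with its isopropyl group, to C1, with its oxygen substituent, and joins O8 to C7, with its two methyl groups. At the saddle point the reacting atoms form a ring of five atoms, and the transition state is exo.

The product is a saturated ring of five atoms, made up of S3, O8, C7, C1 and C9, and it has no formal charges. C9 and C1 are new stereocentres, each drawn with a defined configuration.

Barriers from the separated molecules, in electronic energy, in the gas phase, on geometries optimised at B3LYP-D3(BJ)/def2-SVP. At B3LYP-D3(BJ)/def2-SVP this step's barrier is 6.7 kcal/mol, at ωB97M-V/def2-TZVP 17.5 kcal/mol: a move by +10.8 kcal/mol. Over 423 steps of the class, computed alike, that change has a median of +11.7 kcal/mol; its middle eight tenths run from +10.7 kcal/mol to +12.6 kcal/mol: this step lies inside that span. What to allow for on a next step of this class computed alike: 1.0 kcal/mol around the barrier at B3LYP-D3(BJ)/def2-SVP with the class's median added, as in eight of ten or more of these steps. Tried on this step: 18.4 kcal/mol expected, 17.5 kcal/mol found at ωB97M-V/def2-TZVP: off by 0.9 kcal/mol, inside the allowance.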